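`Cl/[CH:6]=[CH:8]/[CH:5]=[CH2:3].N#C/[CH:1]=[CH:4]/Cl`

The bonds change inside a ring of six reacting atoms: C3, C5, C8 and C6 from the chlorodiene `[CH2:3]=[CH:5]/[CH:8]=[CH:6]/Cl`, and C1 and C4 from the chloro nitrile `N#C/[CH:1]=[CH:4]/Cl`. Two bonds form, C3-C4 and C6-C1. C5-C8 rises to a double bond, while C3-C5, C8-C6 and C4-C1 each drop to a single bond. The product is the cyclohexene `N#C[C@H]1[C@H](Cl)CC=C[C@@H]1Cl`, and the approach studied is the exo one. How high is the saddle point, and what does that figure depend on?

A convention comes before any energy: unless something else is named, an energy here is an electronic energy at ωB97M-V/def2-TZVP on geometries from B3LYP-D3(BJ)/def2-SVP in the gas phase, and a barrier is counted from the separated molecules. On that footing the calculation gives a barrier in electronic energy above the separated molecules at ωB97M-V/def2-TZVP//B3LYP-D3(BJ)/def2-SVP in the gas phase that comes to 20.1 kcal/mol.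

Now to the kind of energy. With the vibrational ground level counted in, the result is a barrier in electronic energy with zero-point energy above the separated molecules at ωB97M-V/def2-TZVP//B3LYP-D3(BJ)/def2-SVP in the gas phase that comes to 21.9 kcal/mol. The thermal terms lead to a barrier in enthalpy above the separated molecules at ωB97M-V/def2-TZVP//B3LYP-D3(BJ)/def2-SVP in the gas phase that comes to 20.9 kcal/mol. Next comes a barrier in free energy (harmonic, 1 atm) above the separated molecules at ωB97M-V/def2-TZVP//B3LYP-D3(BJ)/def2-SVP in the gas phase that comes to 34.9 kcal/mol. Seen as a shift, going from electronic energy to free energy (harmonic, 1 atm) at B3LYP-D3(BJ)/def2-SVP in the gas phase raises the barrier, counted from the separated molecules, by 14.8 kcal/mol. How are the softest vibrations to be handled? In the treatment after Grimme, the entropy of each vibration is placed between that of a harmonic oscillator and that of a free rotor, nearer the rotor the softer the vibration, while zero-point energy and enthalpy stay harmonic. Handled in this way, the step shows a barrier in free energy (low modes after Grimme, 1 atm) above the separated molecules at ωB97M-V/def2-TZVP//B3LYP-D3(BJ)/def2-SVP in the gas phase that comes to 35.5 kcal/mol. With the other standard state it shows a barrier in free energy (low modes after Grimme, 1 M) above the separated molecules at ωB97M-V/def2-TZVP//B3LYP-D3(BJ)/def2-SVP in the gas phase that comes to 33.6 kcal/mol.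

What do other methods make of the same geometries? Side by side, keeping the structures of the saddle point and of the minima on both sides as B3LYP-D3(BJ)/def2-SVP gave them, the barrier in electronic energy above the separated molecules in the gas phase is 13.5 kcal/mol at B3LYP-D3(BJ)/def2-SVP, 17.1 kcal/mol at B3LYP-D3(BJ)/def2-TZVP, 19.3 kcal/mol at M06-2X/def2-TZVP, 14.6 kcal/mol at PBE0-D3(BJ)/def2-TZVP and 20.1 kcal/mol at ωB97M-V/def2-TZVP. As for the change of basis alone, set against B3LYP-D3(BJ)/def2-SVP, B3LYP-D3(BJ)/def2-TZVP//B3LYP-D3(BJ)/def2-SVP raises the barrier, counted from the separated molecules, by 3.5 kcal/mol, both in electronic energy in the gas phase.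

Does the medium matter? For the polar solvent, going from the gas phase to the SMD (solvation model based on density) continuum model of acetonitrile at B3LYP-D3(BJ)/def2-SVP, in electronic energy, moves the barrier, counted from the separated molecules, by 0.5 kcal/mol, which counts as about the same. For the hydrocarbon solvent, going from the gas phase to the SMD (solvation model based on density) continuum model of toluene at B3LYP-D3(BJ)/def2-SVP, in electronic energy, moves the barrier, counted from the separated molecules, by 0.1 kcal/mol, which counts as about the same.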